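As drawn, the reaction `C[C:4](=[S:9])[O:3][c:1]1ccccc1C1CC1>>C[C:4]([S:9][c:1]1ccccc1C1CC1)=[O:3]` places the oxygen O3 on C1, a carbon of the benzene ring. C1 has two ring neighbours: one carries a cyclopropyl group and the other carries a hydrogen.

As drawn, from left to right, this step is a 1,3 shift of an aryl group from oxygen to sulfur in O-aryl thiono compounds.

In the reactant `C[C:4](=[S:9])[O:3][c:1]1ccccc1C1CC1`, O3 is bonded to two carbons, C1 and C4. C4 carries a methyl group and a double bond to S9, and S9 is bonded to C4 alone. The four reacting atoms thus form an open chain, C1, O3, C4, S9, with the aryl carbon at one end and the sulfur at the other. No atom in either drawn structure carries a formal charge. Two drawn bonds are exchanged at the aryl carbon: C1-O3 breaks and C1-S9 forms. Within the chain, O3-C4 rises to a double bond and C4-S9 drops to a single bond. In the product `C[C:4](=[O:3])[S:9][c:1]1ccccc1C1CC1`, S9 now bears both C1 and C4, and O3, bonded to C4 alone, is the oxygen of a carbonyl group.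

In this class one molecule passes through the saddle point; level, geometries and harmonic frequencies: B3LYP-D3(BJ)/def2-SVP; an ideal gas, 298.15 K, 1 atm; barriers count from the reactant at its lowest located minimum. The Gibbs free energy of activation is the electronic barrier plus the changes in zero-point energy and thermal enthalpy, plus the entropy term, which is minus the temperature times the change in entropy. On this step a correction of -1.4 kcal/mol links the electronic barrier, 41.8 kcal/mol, to the barrier in free energy, 40.4 kcal/mol. The class is counted over 253 steps: their median correction is -1.1 kcal/mol, and four in five of them fall between -1.8 kcal/mol and -0.4 kcal/mol; the step told here lies inside that range. With only the electronic barrier of a further step in hand: take off 1.1 kcal/mol, keep 0.7 kcal/mol as margin; at least four of five counted steps lay inside. The rule's answer for this step is 40.7 kcal/mol, the calculated barrier 40.4 kcal/mol; they part by 0.3 kcal/mol: inside the margin.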